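`C/[CH:6]=[CH:2]/[CH2:4][O:3]/[CH:5]=[CH:8]\F>>C[C@H:6]([CH:2]=[CH2:4])[C@H:8](F)[CH:5]=[O:3]`

`C/[CH:6]=[CH:2]/[CH2:4][O:3]/[CH:5]=[CH:8]\C1CC1>>C[C@H:6]([CH:2]=[CH2:4])[C@H:8](C1CC1)[CH:5]=[O:3]`

One class holds both reactions shown: taken from left to right as drawn, either one is a Claisen-type [3,3]-sigmatropic rearrangement of an allyl vinyl or allyl aryl ether, sulfide or amine.

One group is swapped between the two structures: the fluoro member has a fluorine atom on C8, and the cyclopropyl member has a cyclopropyl ring joined to C8 through one of its ring carbons. On the left-hand side of each reaction stands an open-chain ether: O3 links C4 and C5, C5 is double-bonded to C8, and C2 is double-bonded to C6, which carries a methyl group. On the right-hand side stands an open-chain aldehyde with a vinyl group at its far end. The bond changes read the same for both members. C8-C6 forms, a new carbon-carbon bond, and O3-C4 breaks. C5-O3 rises to a double bond, giving the aldehyde. C4-C2 rises to a double bond, giving the vinyl group. C8-C5 drops to a single bond, and C2-C6 drops to a single bond. The swapped group sits directly on one of the atoms whose bonds change. On the left-hand side, C8 holds it at the end of the double bond to C5. On the right-hand side, C8 holds it with the aldehyde carbon C5 on one side and C6 on the other.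

A reaction energy is, for both members, the difference between the reactant and the product, each at its lowest located minimum, left-hand side subtracted from right-hand side; two reaction energies within 1.0 kcal/mol of each other are too close to call; otherwise the more negative one is named as the lower; the structures of reactants and products were optimised once, at B3LYP-D3(BJ)/def2-SVP, and both levels use them; gas phase and electronic energy are common to the four reaction energies.

The fluoro member's reaction energy at M06-2X/def2-TZVP amounts to -17.6 kcal/mol, the cyclopropyl member's to -12.6 kcal/mol: the fluoro member is lower in reaction energy by 5.0 kcal/mol.

At ωB97M-V/def2-TZVP the fluoro member shows a reaction energy of -20.4 kcal/mol, the cyclopropyl member one of -15.5 kcal/mol, so that the fluoro member lies 4.9 kcal/mol lower.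

The cyclopropyl member's reaction energy less the fluoro member's equals the energy of an exchange on paper, in which the cyclopropyl member's reaction runs forwards and the fluoro member's backwards.

The shifts from M06-2X/def2-TZVP to ωB97M-V/def2-TZVP are -2.8 kcal/mol (the fluoro member) and -2.9 kcal/mol (the cyclopropyl member); that takes the difference from +5.0 kcal/mol to +4.9 kcal/mol: a change of 0.1 kcal/mol.

From 1,490 reactions of this class 1,459 pairs were formed and counted: this change of level shifts a reaction energy by 2.6 kcal/mol and the difference within a pair by 0.3 kcal/mol, median sizes; in eight pairs out of ten the difference changes by at most 0.5 kcal/mol; of 1,037 pairs with a lower member at M06-2X/def2-TZVP, that member is still the lower at ωB97M-V/def2-TZVP in 982, the other one in none, and the call is too close in 55; this pair was itself counted.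

On a further pair from this class, carry the difference at M06-2X/def2-TZVP over unchanged; eight times out of ten the difference at ωB97M-V/def2-TZVP lies within 0.5 kcal/mol of that; the lower member stays the lower in 982 of 1,037 pairs that can be ranked; one reaction energy alone shifts by 2.6 kcal/mol in the median, at least double the 0.3 kcal/mol of a difference; the counts compare one setting with the other and give no verdict on either level.

The rule, applied to this pair, misses by 0.1 kcal/mol, within the 0.5 kcal/mol allowed; the ranking is the same both times: the fluoro member lies lower at M06-2X/def2-TZVP and at ωB97M-V/def2-TZVP.

How often such an estimate holds was counted on some computed cases of the class; for further cases it may hold less often.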